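`[H]/N=C(\C)[C:8](=[O:1])[C:3](C)([OH:7])[CH3:2]`

Ring of reacting atoms at the saddle point: six atoms, namely C8, O1, H7, O7, C3 and C2. Everything that changes in this step happens among them.

The starting material is `[H]/N=C(\C)[C:8](=[O:1])[C:3](C)([OH:7])[CH3:2]`. C8 is a ketone carbon, double-bonded to O1, with the imine carbon on one side and C3 on the other. C3 carries two methyl groups, one of them C2, and the hydroxyl group O7-H7. The product is `[H]/N=C(\C)[C:8]([OH:1])([CH3:2])[C:3](C)=[O:7]`. Reading one against the other: the methyl C2 leaves C3 and lands on the neighbouring carbon, meaning C3-C2 breaks and C2-C8 forms. The proton changes oxygens in the same step: O7-H7 breaks and O1-H7 forms. C8-O1 drops to a single bond, and C3-O7 rises to a double bond. So ketone and alcohol swap carbons, and the imine end keeps its bonds as drawn.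

The saddle point and the minima on both sides were optimised at B3LYP-D3(BJ)/def2-SVP in the gas phase; the other levels are single points on those structures. For my own bookkeeping: unless something else is named, an energy here is an electronic energy at B3LYP-D3(BJ)/def2-SVP in the gas phase, and a barrier is counted from the minimum at the reactant end of the path.

Questions to keep open. How high is the barrier for moving a methyl group and a proton in one step? And what does changing the level do to that number?

Shifts come ahead of the absolute values, taking the levels by name. Leaving out the dispersion term while keeping the basis set, going from B3LYP-D3(BJ)/def2-SVP to B3LYP/def2-SVP//B3LYP-D3(BJ)/def2-SVP, in electronic energy in the gas phase, moves the barrier, counted from the minimum at the reactant end of the path, by 0.3 kcal/mol, which counts as about the same. Next level: going from B3LYP-D3(BJ)/def2-SVP to M06-2X/def2-TZVP//B3LYP-D3(BJ)/def2-SVP, in electronic energy in the gas phase, raises the barrier, counted from the minimum at the reactant end of the path, by 1.8 kcal/mol. For the remaining one, going from B3LYP-D3(BJ)/def2-SVP to ωB97M-V/def2-TZVP//B3LYP-D3(BJ)/def2-SVP, in electronic energy in the gas phase, raises the barrier, counted from the minimum at the reactant end of the path, by 1.9 kcal/mol.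

Now the barriers themselves, in that order of levels: with the saddle point and the minima on both sides kept as optimised at B3LYP-D3(BJ)/def2-SVP, the barrier in electronic energy above the minimum at the reactant end of the path in the gas phase comes to 41.8 kcal/mol at B3LYP-D3(BJ)/def2-SVP, 42.0 kcal/mol at B3LYP/def2-SVP, 43.6 kcal/mol at M06-2X/def2-TZVP and 43.7 kcal/mol at ωB97M-V/def2-TZVP.

Reaction energies get their own paragraph. At the geometry's own level the step has a reaction energy of -3.8 kcal/mol in electronic energy between the minima at the two ends of the path at B3LYP-D3(BJ)/def2-SVP in the gas phase. The calculation then finds a reaction energy of -3.2 kcal/mol in electronic energy between the minima at the two ends of the path at B3LYP/def2-SVP//B3LYP-D3(BJ)/def2-SVP in the gas phase. Next in line is a reaction energy of -4.1 kcal/mol in electronic energy between the minima at the two ends of the path at M06-2X/def2-TZVP//B3LYP-D3(BJ)/def2-SVP in the gas phase. The list closes with a reaction energy of -4.1 kcal/mol in electronic energy between the minima at the two ends of the path at ωB97M-V/def2-TZVP//B3LYP-D3(BJ)/def2-SVP in the gas phase.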